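The trifluoromethyl member: `F[C:3]([CH:9]=[CH2:1])=[CH2:4].O=C/[CH:2]=[CH:7]/C(F)(F)F>>O=C[C@H:2]1[CH2:4][C:3](F)=[CH:9][CH2:1][C@@H:7]1C(F)(F)F`

The ethyl member: `F[C:3]([CH:9]=[CH2:1])=[CH2:4].CC/[CH:7]=[CH:2]/C=O>>CC[C@H:7]1[CH2:1][CH:9]=[C:3](F)[CH2:4][C@@H:2]1C=O`

Read from left to right, both reactions drawn here are of one class: each is a Diels-Alder reaction.

Same in both: the diene, a butadiene carrying one fluorine on C3, drawn with double bonds at C1-C9 and C3-C4 and a single bond at C9-C3. Also the same: the core of the dienophile, an unsaturated aldehyde with its carbon-carbon double bond at C7-C2 and a formyl group on C2. Two bonds form in each reaction: C1-C7 forms at one end of the diene, C4-C2 forms at the other. Nothing breaks outright as drawn. C1-C9 drops to a single bond, C3-C4 drops to a single bond, C7-C2 drops to a single bond, and C9-C3 rises to a double bond. The one change is the group on C7: a trifluoromethyl group in the trifluoromethyl member, an ethyl group in the ethyl member. C7 is a reacting atom, and the changed group sits directly on it, on an atom that gains a bond. Each product is a six-membered ring of C2, C4, C3, C9, C1 and C7, a fluorinated cyclohexene with fluorine on C3, the formyl group on C2 and the varied group on the neighbouring C7.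

Both members' barriers are counted from the separated molecules; every barrier below is an electronic energy in the gas phase; two barriers that lie 1.0 kcal/mol or less apart count as too close to call; the energies at both levels rest on the geometries optimised at B3LYP-D3(BJ)/def2-SVP.

The barriers at B3LYP-D3(BJ)/def2-SVP are 7.5 kcal/mol for the trifluoromethyl member and 13.8 kcal/mol for the ethyl member; the gap is 6.3 kcal/mol, and the lower barrier is the trifluoromethyl member's.

At B3LYP-D3(BJ)/def2-TZVP, the trifluoromethyl member has a barrier of 12.7 kcal/mol and the ethyl member one of 18.1 kcal/mol: the trifluoromethyl member has the lower barrier, by 5.4 kcal/mol.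

The change from B3LYP-D3(BJ)/def2-SVP to B3LYP-D3(BJ)/def2-TZVP moves the trifluoromethyl member's barrier by +5.2 kcal/mol and the ethyl member's by +4.3 kcal/mol; taken as the ethyl member's barrier less the trifluoromethyl member's, the gap is +6.3 kcal/mol at B3LYP-D3(BJ)/def2-SVP and +5.4 kcal/mol at B3LYP-D3(BJ)/def2-TZVP, a move of 0.9 kcal/mol.

Over 3,505 counted pairs, made of 3,749 reactions of this class, barriers move by 4.1 kcal/mol in the median, gaps by 0.3 kcal/mol, each taken without its sign; in eight of ten pairs the gap moves by 0.7 kcal/mol at most; among the 2,051 pairs with a called gap at B3LYP-D3(BJ)/def2-SVP the order is the same at B3LYP-D3(BJ)/def2-TZVP for 1,809, the other way round for 2 and too close to call for 240; the count takes in this pair too.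

As for a further pair of this class, the gap at B3LYP-D3(BJ)/def2-SVP stands for the gap at B3LYP-D3(BJ)/def2-TZVP, give or take 0.7 kcal/mol in eight cases of ten; a single barrier is another matter: its median move, 4.1 kcal/mol, is at least twice the gap's, 0.3 kcal/mol; none of these numbers says how accurate either level is.

This pair's own move of the gap, 0.9 kcal/mol, lies beyond the 0.7 kcal/mol that covers eight cases of ten; and the order stands: the lower barrier is the trifluoromethyl member's at B3LYP-D3(BJ)/def2-SVP and at B3LYP-D3(BJ)/def2-TZVP.

How often such an estimate holds was counted on some computed cases of the class; for further cases it may hold less often.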